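`C[C:9]#[N+:6][N-:7][C:2](c1ccccc1Cl)=[CH2:4]`

A: C9-C4 is the one bond that has to form in `C[C:9]#[N+:6][N-:7][C:2](c1ccccc1Cl)=[CH2:4]>>C[C:9]1=[N:6][N:7]=[C:2](c2ccccc2Cl)[CH2:4]1`, and no bond breaks as drawn. C9 shares a triple bond with N6 and carries a methyl group. C4 is the methylene end of the double bond to C2, and C2 also carries the chlorophenyl ring.

B: What has to happen along the chain between those two ends?

A: C9-N6 drops to a double bond, C2-C4 drops to a single bond, and N7-C2 rises to a double bond. The formal plus on N6 and the formal minus on N7 are both gone in the product, which is a five-membered ring.

B: The step drawn here, read from left to right, is a 1,5-electrocyclisation of an N-vinyl nitrile imine.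

A: The charges are IAO charges and the bond orders are of Wiberg's kind, in the IAO basis, at B3LYP-D3(BJ)/def2-SVP.

B: Do the two ends differ in charge, and does that shift as they approach each other?

A: The starting structure has C9 with a charge of 0.01 e at the reactant end of the path and C4 with a charge of -0.36 e. Then come C9 with a charge of 0.07 e at the transition state and C4 with a charge of -0.37 e.

B: How close have the two ends come at the saddle point?

A: The optimised structure has C9-C4 measuring 2.43 Å, against C9-C4 measuring 1.50 Å at the product end of the path.

B: How far has that bond come in electronic terms?

A: C9-C4 stands at 25% of its change in bond order at the transition state, with a bond order of 0.31 for C9-C4.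

B: And the bonds along the chain?

A: The same structure has a bond order of 2.06 for C9-N6, a bond order of 1.52 for C2-C4 and a bond order of 1.29 for N7-C2. Between the two nitrogens stands a bond order of 1.34 for N7-N6.

B: Where between reactant and product does that place it?

A: This is an early transition state.

B: Is there an intermediate on the way?

A: The path has a single stage.

B: How high is the climb, then?

A: The level is ωB97M-V/def2-TZVP//B3LYP-D3(BJ)/def2-SVP in the gas phase and the energies are given in electronic energy, unless something else is named; a barrier is counted from the reactant at its lowest located minimum. The calculation gives a barrier of 13.4 kcal/mol in electronic energy above the reactant at its lowest located minimum at ωB97M-V/def2-TZVP//B3LYP-D3(BJ)/def2-SVP in the gas phase.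

B: And where does the step end?

A: The step ends with a -52.9 kcal/mol reaction energy in electronic energy between the separate, relaxed molecules of the two sides at ωB97M-V/def2-TZVP//B3LYP-D3(BJ)/def2-SVP in the gas phase.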